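`NC(=O)[C@@H]1C[C@@H:3]2[CH:2]=[CH:6][C@H:1]1[N:5]=[N:7]2`

In the reactant, C1 carries one hydrogen and stands next to the ring carbon that bears the carboxamide group, and C3 carries one hydrogen and stands next to a methylene group: `NC(=O)[C@@H]1C[C@@H:3]2[CH:2]=[CH:6][C@H:1]1[N:5]=[N:7]2>>NC(=O)[C@@H]1C[CH:3]=[CH:2][CH:6]=[CH:1]1.[N:7]#[N:5]`. The step drawn here, read from left to right, is a retro-Diels-Alder loss of dinitrogen from the bridged adduct of an azine and an alkene or allene. The reactant is bicyclic. A six-membered carbon ring holds the double bond C6-C2, and a bridge of two doubly bonded nitrogen atoms, N5 and N7, spans that ring from C1 to C3. C1 is bonded to N5 and C6, and C3 is bonded to N7 and C2. Two bonds break, C3-N7 and N5-C1, and the bridge is lost. N7-N5 rises to a triple bond, and the two nitrogen atoms end as dinitrogen, `N#N`. C6-C2 drops to a single bond, and C3-C2 and C1-C6 each rise to a double bond. The new carbon ring, `NC(=O)[C@H]1[CH:1]=[CH:6][CH:2]=[CH:3]C1`, is a cyclohexadiene in which C1 and C3 each bear one hydrogen and a double bond in place of a nitrogen. In the steps of this class one molecule passes through the saddle point; either barrier is a height above the reactant at its lowest located minimum; energies, harmonic frequencies and geometries are from B3LYP-D3(BJ)/def2-SVP, gas phase. The zero-point energy is the vibrational energy left at absolute zero; the saddle point's share less the starting point's is added to the electronic barrier. This step's correction, -1.8 kcal/mol, is the barrier with zero-point energy, 4.8 kcal/mol, less the electronic barrier, 6.6 kcal/mol. Among 562 steps of this class the correction runs from -2.0 kcal/mol to -1.7 kcal/mol in four cases of five, with -1.9 kcal/mol as its median; the step told here lies inside that range. Once 1.9 kcal/mol was taken off, the electronic barrier came within the margin, 0.2 kcal/mol, of the barrier with zero-point energy in at least four of five counted steps; estimate a further step likewise. Here: 4.7 kcal/mol with the median correction, 4.8 kcal/mol by the calculation: 0.1 kcal/mol apart, inside the margin.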